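We start at the reactant end of the path and put both molecules on the board, with the reacting atoms numbered: `[CH2:9]=[S+:6][O-:1].c1cncc(C[C:5]#[CH:2])c1>>c1cncc(C[C:5]2=[CH:2][O:1][S:6][CH2:9]2)c1`. Take the left-hand molecule atom by atom. It is a chain of three heavy atoms: C9 is a methylene carbon joined by a double bond to S6, S6 bears a formal positive charge, and O1, joined to S6 by a single bond, bears a formal negative charge. The right-hand molecule ends in a triple bond between C5 and C2. C2 carries one hydrogen. C5 carries a methylene group, and that methylene links the alkyne to a pyridine ring. The pyridine ring is drawn alike on both sides of the arrow, so we leave it aside.

The step drawn here, read from left to right, is a 1,3-dipolar cycloaddition of a sulfine (a thiocarbonyl oxide) to an alkyne.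

Now we compare the two sides of the arrow. On the right, C9 is bonded to C5 and O1 is bonded to C2. Two bonds form, C9-C5 and O1-C2. They close a ring of five atoms, running C5, C2, O1, S6, C9. C5-C2 is drawn triple on the left and double on the right, and C9-S6 is drawn double on the left and single on the right. The formal charges on S6 and O1 are gone from the drawing on the right.

Before any height goes on the board, we fix our terms: the setting, unless another is named: electronic energy, B3LYP-D3(BJ)/def2-SVP, the gas phase, with a barrier measured from the complex of the two partners. For the bonds, by bond order is meant the Wiberg bond order in the IAO basis, by charge the IAO charge.

Our eyes go to C9-C5 and O1-C2 now: 2% of the way along the stretch of the path in which the bonds change, the electronic energy at B3LYP-D3(BJ)/def2-SVP in the gas phase lies 9.7 kcal/mol above the complex of the two partners; C9-C5 measures 2.63 Å (bond order 0.06), O1-C2 measures 2.49 Å (0.07).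

Where on this stretch does the transition state lie? The transition state comes at 36% of the stretch of the path in which the bonds change.

How far have the two forming bonds come at that saddle point? The two forming bonds have made 32% of their change in bond order at the transition state, on average: by that measure (under 40% early, over 60% late) it is early; where it lies on the way, in per cent of the stretch, is another measure.

How high does the saddle point stand? The calculation finds a barrier that comes to 19.9 kcal/mol above the complex of the two partners, in electronic energy at B3LYP-D3(BJ)/def2-SVP in the gas phase. Beside it stands a barrier that comes to 27.9 kcal/mol above the complex of the two partners, in electronic energy at ωB97M-V/def2-TZVP//B3LYP-D3(BJ)/def2-SVP in the gas phase.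

Along the path the bonds change in one stage.

What has become of C9-C5 and O1-C2 further along the path? 99% of the way along the stretch of the path in which the bonds change, the electronic energy at B3LYP-D3(BJ)/def2-SVP in the gas phase lies 44.5 kcal/mol below the complex of the two partners; C9-C5 measures 1.54 Å (bond order 0.98), O1-C2 measures 1.47 Å (1.00).

At 99% of that stretch the path is not yet at its end: the energy there lies 13.7 kcal/mol above the minimum at the product end of the path. The step as drawn has a reaction energy that comes to -58.2 kcal/mol between the minima at the two ends of the path, in electronic energy at B3LYP-D3(BJ)/def2-SVP in the gas phase. Oxidised sulfur needs a larger basis than def2-SVP. With the geometries unchanged, a better level, ωB97M-V/def2-TZVP, gives this step a reaction energy of -47.0 kcal/mol.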